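The forecaster in this case had the drawn structures, the bonds that change, the level of theory, the medium and the question in hand, and it had seen nothing of the calculation. A chemist at a desk is in the same seat: the drawing tells you what joins to what, and it keeps quiet on the energy and on the shape of the top of the climb. The drawing is `C=C[N:1]=[N+:2]=[N-:9].CC(C)C[C:5]#[CH:8]>>C=C[n:1]1[n:2][n:9][c:5](CC(C)C)[cH:8]1`. The step drawn here, read from left to right, is a 1,3-dipolar cycloaddition of an azide to an alkyne. Partner A is `C=C[N:1]=[N+:2]=[N-:9]`, which bears N1, N2 and N9, and partner B is `[CH:8]#[C:5]CC(C)C`, which bears C5 and C8. Partner A is a chain of three nitrogens, N1, N2 and N9, with a vinyl group on N1 and N9 free at the far end. Partner B is a terminal alkyne with an isobutyl group on C5 and a hydrogen on C8. Two new bonds must form, N1-C8 and N9-C5, and the drawing fixes which end goes to which. That closes a five-membered ring of N1, N2, N9, C5 and C8, with the vinyl group still on N1 and the isobutyl group still on C5.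

The forecaster reasoned that the alkyl group on the alkyne would be neither a strong donor nor a strong acceptor. It reasoned that the vinyl group on the azide would give only mild tuning. The forecaster thought the main cost would be bending both linear partners toward the shape of the ring. It reasoned that the entropy lost on joining two molecules would add to that cost. The forecaster judged that these two costs should fix the height of the free-energy barrier. The forecaster reasoned that N9-C5 should be shorter than N1-C8 at the transition state because N9 should be the more reactive end of the azide and C5 should be the more electron-rich carbon, though that last premise is probably mistaken, since an alkyl group tends to make the terminal carbon, C8, the more electron-rich one. Both distances were expected to stay long next to the finished ring bonds. The forecaster pictured a central transition state, neither early nor late. It reasoned that a moderately exothermic cycloaddition should have its transition state there.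

Start with the two distances at the transition state. The optimised structure has an N1-C8 distance of 2.21 Å at the transition state. The forecast of 2.30 Å for N1-C8 proved 0.09 Å too long, which counts as a hit. Turning to the other forming bond, the calculation gives an N9-C5 distance of 2.15 Å. The forecast of 2.20 Å for N9-C5 proved 0.05 Å too long, which counts as a hit. For scale, the finished ring has an N1-C8 distance of 1.37 Å at the product end of the path and an N9-C5 distance of 1.37 Å.

Charges are IAO charges and bond orders are Wiberg bond orders in the IAO basis, at B3LYP-D3(BJ)/def2-SVP. On that count the two new bonds show N1-C8 with a bond order of 0.27 at the transition state and N9-C5 with a bond order of 0.30. In the same structure, the azide chain and the alkyne carry N2-N9 with a bond order of 2.11 and C8-C5 with a bond order of 2.53. In terms of progress, N1-C8 stands at 22% of its change in bond order, and N9-C5 stands at 23% of its change in bond order. On average the two forming bonds stand at 23% of their change in bond order. At the transition state, N9-C5 and N1-C8 are about equally far along, with a synchronicity of 0.97 at the transition state. As to where the transition state sits on the path, the blind forecast that the transition state would be central does not hold: this is an early transition state. On charge, partner A has taken up 0.05 e of charge at the transition state, and partner B has given up 0.05 e of charge at the transition state. Along the path the bonds change in one stage.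

For the energies, unless something else is named, an energy here is a free energy (low modes after Grimme, 1 atm) at ωB97M-V/def2-TZVP on geometries from B3LYP-D3(BJ)/def2-SVP in the gas phase and a barrier is counted from the separated molecules. The step as a whole has a -53.9 kcal/mol reaction energy at ωB97M-V/def2-TZVP//B3LYP-D3(BJ)/def2-SVP in the gas phase, in free energy (low modes after Grimme, 1 atm), between the separate, relaxed molecules of the two sides. The climb to the transition state comes out as a 33.9 kcal/mol barrier at ωB97M-V/def2-TZVP//B3LYP-D3(BJ)/def2-SVP in the gas phase, in free energy (low modes after Grimme, 1 atm), above the separated molecules. The blind forecast of 28.0 kcal/mol for the barrier in free energy (low modes after Grimme, 1 atm) above the separated molecules at ωB97M-V/def2-TZVP//B3LYP-D3(BJ)/def2-SVP in the gas phase proved 5.9 kcal/mol too low.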